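What has to change at the named atoms in `C/N=C1/C[O:2][CH2:9][O:6]1>>C/N=C1/C[O+:2]=[C-:9][O:6]1.[H][H]`, and what barrier does this step carry? H9a-H9b has to form, while C9-H9a and C9-H9b have to break. Steps of two public data sets, computed anew, with the same pattern of forming, breaking and order-changing bonds between the same elements make up its class. The reactant `C/N=C1/C[O:2][CH2:9][O:6]1` is a five-membered ring of three carbon atoms and the two oxygen atoms O2 and O6. C9 is the ring carbon between those two oxygens, and its other two bonds go to H9a and H9b. Walking on from O6, the ring reaches a carbon that carries a double bond to a nitrogen outside the ring, then a methylene carbon, which is bonded to O2. The nitrogen bears a methyl group. O2 and O6 differ in their neighbours: O2 has C9 and the methylene carbon, O6 has C9 and the carbon of the carbon-nitrogen double bond. The reactant carries no formal charge on any atom. The methylene carbon, the nitrogen and its methyl group stay as drawn on both sides of the arrow. Both departing hydrogens sit on the one carbon C9, so H9a and H9b leave as a hydrogen molecule, `[H][H]`. The other product, `C/N=C1/C[O+:2]=[C-:9][O:6]1`, keeps the five-membered ring. O2-C9 rises to a double bond, and O2 now bears a formal positive charge; C9 bears two ring oxygens, no hydrogen and a formal negative charge. C9-O6 stands as a single bond in both drawings. At the saddle point the named atoms C9, H9a and H9b form a three-membered ring, and O2-C9 and C9-O6 lie outside it. The geometries come from B3LYP-D3(BJ)/def2-SVP; the barriers, electronic energies in the gas phase, count from the minimum at the reactant end of the path. This step's barrier reads 82.7 kcal/mol at B3LYP/def2-SVP and 82.1 kcal/mol at B3LYP-D3(BJ)/def2-SVP, a move by -0.6 kcal/mol. Of its class 75 steps are computed alike: for them that move has a median of -0.7 kcal/mol, and eight of ten lie between -0.9 kcal/mol and -0.5 kcal/mol: this step lies inside that span. A next step of this class computed alike: its barrier at B3LYP/def2-SVP plus the class's median, give or take 0.2 kcal/mol, is what to expect at B3LYP-D3(BJ)/def2-SVP: it held in eight of ten or more of these steps. This step's own sum, 82.0 kcal/mol, misses its barrier at B3LYP-D3(BJ)/def2-SVP by 0.1 kcal/mol: within the allowance; without the median added the miss is 0.6 kcal/mol; this step is itself among the 75 steps counted.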